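`CO[C:9](OC)=[C:1]=O.C[C:3]#[CH:8]`

Two methoxy groups sit on C9 of the ketene `CO[C:9](OC)=[C:1]=O`, and next to C9 stands C1, which carries an oxygen and no other group. On the alkyne `C[C:3]#[CH:8]`, C3 bears a methyl group and C8 bears a single hydrogen. Drawn whole, the reaction is `CO[C:9](OC)=[C:1]=O.C[C:3]#[CH:8]>>CO[C:9]1(OC)[C:1](=O)[CH:8]=[C:3]1C`. As drawn, from left to right, this step is a [2+2] cycloaddition of a ketene with an alkyne to a cyclobutenone.

The ketene is dimethoxyketene and the alkyne is propyne, a three-carbon molecule with its triple bond at one end. In the ketene, C9 has three neighbours: two oxygens and C1. C1 has two neighbours, C9 and its oxygen, and a double bond runs to each of them. In the alkyne, C3 and C8 share the triple bond. Neither partner holds a ring, and no atom leaves: the product contains every atom of both molecules.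

Two bonds form, and both run between the partners. C9-C3 forms between the carbon with the two methoxy groups and the carbon with the methyl group. C1-C8 forms between the carbon with the oxygen and the carbon with the hydrogen. Two other bonds change within the partners. C9-C1 drops to a single bond. C8-C3, a triple bond in the alkyne, is a double bond in the product.

What is new in the product is a four-membered ring of carbon atoms, running C9, C1, C8, C3 and back to C9. C9 now bears two methoxy groups and two ring carbons, C1 is a ring ketone carbon, and C3 and C8 are the two ends of the ring double bond, with the methyl group on C3 and the hydrogen on C8.

Both barriers count from the separated molecules, at B3LYP-D3(BJ)/def2-SVP, with geometries and harmonic frequencies of that level, as ideal gases at 298.15 K and 1 atm each; in this class two molecules meet at the saddle point. The Gibbs free energy of activation is the electronic barrier plus the changes in zero-point energy and thermal enthalpy, plus the entropy term, which is minus the temperature times the change in entropy. The barrier goes from 6.7 kcal/mol in electronic energy to 18.0 kcal/mol in free energy: by +11.3 kcal/mol. Two molecules become one unit at the saddle point, so free motion turns into vibration: the entropy term alone comes to +11.1 kcal/mol. In the 70 reactions counted for this class the median correction is +11.9 kcal/mol, four in five from +10.2 kcal/mol to +13.6 kcal/mol; here it lies inside that range. A margin of 1.7 kcal/mol around the electronic barrier plus 11.9 kcal/mol took in at least four in five of these reactions: keep it for a further reaction. For this reaction the sum is 18.6 kcal/mol, the computed barrier 18.0 kcal/mol: a gap of 0.6 kcal/mol, inside the margin.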